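Which bonds change when this bicyclic molecule loses its two-carbon bridge, and what sits on the atoms involved?

Take the groups on and next to the reacting atoms, as drawn in `N#C[C:9]1=[C:4](C#N)[C@:2]2(c3ccc(Cl)cc3)[CH:6]=[CH:3][C@H:1]1[CH2:10][CH2:5]2>>N#C[c:9]1[c:4](C#N)[c:2](-c2ccc(Cl)cc2)[cH:6][cH:3][cH:1]1.[CH2:10]=[CH2:5]`.

As drawn, from left to right, this step is a retro-Diels-Alder loss of an alkene from a bicyclooctadiene to an arene.

The reactant has two bridgehead carbons, C1 and C2, joined by three bridges of two carbons each. C2 carries a para-chlorophenyl group, and C1 carries a hydrogen. One bridge is the alkene C4-C9, with a cyano group on each of its carbons; C4 is bonded to C2, and C9 to C1. Another bridge is the alkene C3-C6, with a hydrogen on each of its carbons; C6 is bonded to C2, and C3 to C1. The remaining bridge is saturated and consists of two methylene carbons: C5 is bonded to C2, and C10 to C1.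

Two bonds break, C2-C5 and C1-C10. C5 and C10 end up in ethene, and C10-C5 rises to a double bond. The six carbons C1, C2, C3, C4, C6 and C9 make up the six-membered ring of the arene. In that ring, C2-C4, C2-C6, C1-C3 and C9-C1 gain double-bond character, and C3-C6 and C4-C9, drawn double in the reactant, are ring bonds of the arene. The two cyano groups stand on the neighbouring carbons C4 and C9, and the para-chlorophenyl group stands on C2, next to C4.

The zero of every barrier is the reactant at its lowest located minimum; the structures are the gas-phase ones throughout, and a solvent model is laid on them in single-point calculations; every barrier here is an electronic energy at B3LYP-D3(BJ)/def2-SVP. This step's barrier stands at 28.2 kcal/mol in the gas phase and at 27.2 kcal/mol in a conductor-like polarizable continuum model of acetonitrile; that makes a shift of -1.0 kcal/mol. Taking the 158 counted steps of the class together, a median shift of -0.7 kcal/mol is found, and a span of -1.2 kcal/mol to -0.1 kcal/mol for eight of ten; this step is one of the counted; it lies within that span. As for a further step of this class, to get the barrier in the conductor-like model of acetonitrile, take 0.7 kcal/mol off the one in the gas phase, plus or minus 0.6 kcal/mol (so far does the span reach from its median); such a margin leaves the continuum model's own error aside; more than half of the median shift is margin here (0.6 kcal/mol of 0.7 kcal/mol): the direction carries to a further step, the size much less so. Worked through for this step, 28.2 kcal/mol less 0.7 kcal/mol equals 27.5 kcal/mol, while the conductor-like model of acetonitrile gives 27.2 kcal/mol, a distance of 0.3 kcal/mol, inside the margin; the barrier in the gas phase, left as it is, lies 1.0 kcal/mol from the value computed in the conductor-like model of acetonitrile.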